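How high is the barrier of the step `C=CC[N:3]=[N+:4]=[N-:9].CCOC[C:2]#[CH:5]>>C=CC[n:3]1[n:4][n:9][c:2](COCC)[cH:5]1`, and how does its number change with the kind of energy and the starting point of the count?

In the azide, N3 carries the allyl group, N4 is the central nitrogen and N9 is the terminal one. In the alkyne, C2 carries the ethoxymethyl group and C5 carries the terminal hydrogen. Two bonds form, N3-C5 and N9-C2. The product has a five-membered ring. The step drawn here, read from left to right, is a 1,3-dipolar cycloaddition of an azide to an alkyne.

The forecaster reasoned that the alkene of the allyl group was too remote to conjugate with the azide. The forecaster judged the ethoxymethyl group to be a weak donor through its saturated carbon. From these structures one would expect an unactivated pair of partners and a slow thermal step. The forecaster expected the bending of the azide and the distortion of the alkyne to be the main cost of the barrier. The forecaster reasoned that two pi bonds would become two sigma bonds, and that the new aromatic ring and the loss of the azide would make the reaction strongly downhill.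

From here on, energies are given in electronic energy at ωB97M-V/def2-TZVP//B3LYP-D3(BJ)/def2-SVP in the gas phase and a barrier is counted from the separated molecules, unless something else is named. The calculation finds a 19.2 kcal/mol barrier at ωB97M-V/def2-TZVP//B3LYP-D3(BJ)/def2-SVP in the gas phase, in electronic energy, above the separated molecules. On that climb, the blind forecast of 25.5 kcal/mol for the barrier in electronic energy above the separated molecules at ωB97M-V/def2-TZVP//B3LYP-D3(BJ)/def2-SVP in the gas phase was 6.3 kcal/mol too high.

With zero-point energy the count becomes a 20.0 kcal/mol barrier at ωB97M-V/def2-TZVP//B3LYP-D3(BJ)/def2-SVP in the gas phase, in electronic energy with zero-point energy, above the separated molecules. The enthalpy of activation is the heat content of the transition state minus that of the starting molecules, with zero-point and thermal energy added to the electronic energy. The enthalpy count comes out as a 19.6 kcal/mol barrier at ωB97M-V/def2-TZVP//B3LYP-D3(BJ)/def2-SVP in the gas phase, in enthalpy, above the separated molecules. Free energy opens with a 32.0 kcal/mol barrier at ωB97M-V/def2-TZVP//B3LYP-D3(BJ)/def2-SVP in the gas phase, in free energy (harmonic, 1 atm), above the separated molecules. The low modes after Grimme give a 33.2 kcal/mol barrier at ωB97M-V/def2-TZVP//B3LYP-D3(BJ)/def2-SVP in the gas phase, in free energy (low modes after Grimme, 1 atm), above the separated molecules. A change of standard state, with harmonic modes kept, gives a 30.1 kcal/mol barrier at ωB97M-V/def2-TZVP//B3LYP-D3(BJ)/def2-SVP in the gas phase, in free energy (harmonic, 1 M), above the separated molecules. Both changes at once give a 31.3 kcal/mol barrier at ωB97M-V/def2-TZVP//B3LYP-D3(BJ)/def2-SVP in the gas phase, in free energy (low modes after Grimme, 1 M), above the separated molecules.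

So far every count has begun at the separated molecules. The two partners also form a complex, the minimum at the reactant end of the path. Counted from that complex, the calculation has a 21.3 kcal/mol barrier at ωB97M-V/def2-TZVP//B3LYP-D3(BJ)/def2-SVP in the gas phase, in electronic energy, above the complex of the two partners. The same zero carries a 23.8 kcal/mol barrier at ωB97M-V/def2-TZVP//B3LYP-D3(BJ)/def2-SVP in the gas phase, in free energy (low modes after Grimme, 1 M), above the complex of the two partners.

Last comes the product. The path ends with a -73.4 kcal/mol reaction energy at ωB97M-V/def2-TZVP//B3LYP-D3(BJ)/def2-SVP in the gas phase, in electronic energy, between the minima at the two ends of the path. The same path has a -72.3 kcal/mol reaction energy at B3LYP-D3(BJ)/def2-SVP in the gas phase, in electronic energy, between the minima at the two ends of the path. The step shows a -75.6 kcal/mol reaction energy at ωB97M-V/def2-TZVP//B3LYP-D3(BJ)/def2-SVP in the gas phase, in electronic energy, between the separate, relaxed molecules of the two sides. The blind forecast of -61.0 kcal/mol for the reaction energy in electronic energy between the separate, relaxed molecules of the two sides at ωB97M-V/def2-TZVP//B3LYP-D3(BJ)/def2-SVP in the gas phase was 14.6 kcal/mol too high.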